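`C[N+:4](=[CH2:7])[N-:8]C(=O)C(F)(F)F.N#CC[C:6]#[CH:3]>>C[N:4]1[CH2:7][C:6](CC#N)=[CH:3][N:8]1C(=O)C(F)(F)F`

`C[N+:4](=[CH2:7])[N-:8]C(=O)C(F)(F)F.Clc1ccc([C:6]#[CH:3])cc1>>C[N:4]1[CH2:7][C:6](c2ccc(Cl)cc2)=[CH:3][N:8]1C(=O)C(F)(F)F`

Each of the two reactions drawn here, read from left to right, is a 1,3-dipolar cycloaddition of an azomethine imine to an alkyne.

What stays the same in the cyanomethyl member and the 4-chlorophenyl member is the azomethine imine, `C[N+:4](=[CH2:7])[N-:8]C(=O)C(F)(F)F`. Its methylene carbon C7 is doubly bonded to the cationic N4, which also carries a methyl group. N4 is joined to the anionic N8, and N8 bears the trifluoroacetyl group. The reacting ends of this molecule are C7 and N8. The partner in each reaction is a terminal alkyne: C3 carries the hydrogen, C6 carries the substituent, and C6-C3 is the triple bond.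

Two bonds form in each reaction: C7-C6 and N8-C3. C7-N4 drops to a single bond. C6-C3 is a double bond in the drawn product. No bond is drawn as breaking: every pair of atoms bonded in the reactants is still bonded in the product.

The one group that is changed is the substituent on C6. In the cyanomethyl member it is a methylene group carrying a cyano group; in the 4-chlorophenyl member it is a benzene ring with a chlorine at the para position. In both, the group sits directly on a reacting atom, one that gains a bond to C7.

Each product is a five-membered ring with two adjacent nitrogens and one carbon-carbon double bond. In it N4 keeps its methyl group, N8 its trifluoroacetyl group and C6 the varied group, and the drawing shows no formal charges.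

Both members' barriers are counted from the separated molecules; the level B3LYP-D3(BJ)/def2-SVP and the gas phase apply to every barrier here; gaps of 1.0 kcal/mol or less are left uncalled; each structure is optimised at B3LYP-D3(BJ)/def2-SVP, and the harmonic frequencies are computed on it at the same level; the zero-point-corrected energy is the electronic energy plus the zero-point energy of the harmonic vibrations.

The barriers in electronic energy are 5.4 kcal/mol for the cyanomethyl member and 7.7 kcal/mol for the 4-chlorophenyl member: the cyanomethyl member has the lower barrier, by 2.3 kcal/mol.

The cyanomethyl member's barrier stands at 6.4 kcal/mol and the 4-chlorophenyl member's at 8.4 kcal/mol in the zero-point-corrected energy, a gap of 2.0 kcal/mol with the cyanomethyl member as the lower.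

Going from electronic energy to the zero-point-corrected energy, the barrier of the cyanomethyl member moves by +1.0 kcal/mol, that of the 4-chlorophenyl member by +0.7 kcal/mol; with its sign, as the 4-chlorophenyl member's barrier less the cyanomethyl member's, the gap reads +2.3 kcal/mol and then +2.0 kcal/mol: a move of 0.3 kcal/mol.

Across 147 counted pairs of 168 reactions in this class, barriers move by 1.0 kcal/mol in the median, gaps by 0.2 kcal/mol, each taken without its sign; in eight of ten pairs the gap moves by 0.3 kcal/mol at most; taken over the 103 pairs whose gap is called in electronic energy: the same order in the zero-point-corrected energy in 101, the other order in none, too close to call in 2; this pair is one of those counted.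

Should a further pair of this class come up, the gap in the zero-point-corrected energy is usually found within 0.3 kcal/mol of the gap in electronic energy; a single barrier is another matter: its median move, 1.0 kcal/mol, is at least twice the gap's, 0.2 kcal/mol; what is counted is what the change of the kind of energy does to a pair's gap, not the error of the harmonic treatment.

The gap of this pair moves by 0.3 kcal/mol, which lies within the 0.3 kcal/mol that covers eight cases of ten; the order of the two holds, with the cyanomethyl member the lower in electronic energy as in the zero-point-corrected energy.

How often such an estimate holds was counted on some computed cases of the class; for further cases it may hold less often.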